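Consider the rearrangement `C=[C:6]=[C:8](O)[C:4](C)(C)[OH:7]>>C=[C:6]([OH:7])[C:8](O)=[C:4](C)C`, in which one molecule gives one molecule. How high is the barrier, and how long are the forming bond O7-C6 and the breaking bond C4-O7 at the transition state? The convention of the answer is this: energies are given in electronic energy at B3LYP-D3/TZVP in the gas phase, unless something else is named, and a barrier is counted from the reactant as the data set optimised it on its own. Bond orders and charges are ours, at B3LYP-D3(BJ)/def2-SVP on the geometries of the RGD1 data set; the energies are that set's own, at B3LYP-D3/TZVP; the set assigned the saddle point to this reaction with a trained classifier, and it reports no path followed from it at a DFT level.

The solution begins with the drawn structures. In the reactant `C=[C:6]=[C:8](O)[C:4](C)(C)[OH:7]` the hydroxyl oxygen O7 is bonded to C4, a carbon that also bears two methyl groups and is bonded to C8. C8 carries a hydroxyl group of its own and is doubly bonded to C6, the middle carbon of the allene unit, which in turn is doubly bonded to a methylene end. In the product `C=[C:6]([OH:7])[C:8](O)=[C:4](C)C` the oxygen O7 sits on C6. Two bonds are therefore exchanged: O7-C6 forms and C4-O7 breaks. The carbon skeleton adjusts with them: C8-C6 drops to a single bond, and C4-C8 rises to a double bond. The atoms C4, C8, C6 and O7 close a ring of four atoms at the transition state, so the step is a shift of the hydroxyl group from one side of a three-carbon unit to the other.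

What height should such a shift have? The forecaster reasoned that a four-centre shift of a heteroatom is poorly suited to a smooth motion, since the oxygen would have to reach over a small ring while the allene bends. It expected the two methyl groups on C4 to support a partial positive charge there, and it thought that the hydroxyl group on C8 would feed electron density toward the new bond. The forecaster judged the product to be the more stable side, and it expected this to bring the barrier down somewhat. The absence of a solvent should, in the forecaster's view, keep the barrier from dropping too far.

The calculation gives a barrier of 64.0 kcal/mol in electronic energy at B3LYP-D3/TZVP in the gas phase (above the reactant as the data set optimised it on its own). On the height of the barrier: the blind forecast of 43.0 kcal/mol for the barrier in electronic energy at B3LYP-D3/TZVP in the gas phase (above the reactant as the data set optimised it on its own) lies 21.0 kcal/mol under the calculated value. For the balance of the two sides the calculation gives a reaction energy of -18.2 kcal/mol in electronic energy at B3LYP-D3/TZVP in the gas phase (between the molecules of the two sides, each as the data set optimised it on its own). For the back reaction it gives a reverse barrier in electronic energy at B3LYP-D3/TZVP in the gas phase (above the product as the data set optimised it on its own) that comes to 82.2 kcal/mol.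

What does the four-membered ring look like at the saddle point? The forecaster expected both partial carbon-oxygen bonds to be long and close to symmetric. It mistakenly reasoned that the tertiary centre would hold on to the oxygen through stabilisation of its own charge (such stabilisation in fact makes it easier for the oxygen to leave), and so concluded that the breaking bond should be a little shorter than the forming one.

The calculated saddle point has O7-C6 at 1.95 Å and C4-O7 at 2.03 Å at the transition state. On the forming bond: the forecast of 2.08 Å for O7-C6 is 0.13 Å longer than the calculated value and counts as a hit. On the breaking bond: the forecast of 2.02 Å for C4-O7 is 0.01 Å shorter than the calculated value and counts as a hit. However, the guess that the breaking bond would be shorter than the forming one did not hold.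

How much bonding remains in these two contacts is a question for bond orders and charges; the charges are IAO charges and the bond orders are of Wiberg's kind, in the IAO basis, at B3LYP-D3(BJ)/def2-SVP on the data set's geometries. The calculation assigns a bond order of 0.44 for O7-C6 at the transition state and a bond order of 0.44 for C4-O7. In the carbon skeleton it finds a bond order of 1.45 for C8-C6 and a bond order of 1.22 for C4-C8. On how far the two carbon-oxygen bonds have changed: O7-C6 has made 40% of its change in bond order, and C4-O7 has made 54% of its change in bond order. On the position of the transition state between the two sides: the saddle point is central. The distribution of charge in the ring is given by C4 with a charge of 0.22 e at the transition state, O7 with a charge of -0.62 e and C6 with a charge of 0.16 e.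

In short: a barrier of 64.0 kcal/mol in electronic energy at B3LYP-D3/TZVP in the gas phase (above the reactant as the data set optimised it on its own); O7-C6 at 1.95 Å and C4-O7 at 2.03 Å at the transition state.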